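`CS[C:7](=[S:2])[O:8][c:5]1ccccc1-c1ccc(Br)cc1>>CS[C:7]([S:2][c:5]1ccccc1-c1ccc(Br)cc1)=[O:8]`

`CS[C:7](=[S:2])[O:8][c:5]1ccccc1OC(C)=O>>CS[C:7]([S:2][c:5]1ccccc1OC(C)=O)=[O:8]`

Each of the two reactions drawn here, read from left to right, is a 1,3 shift of an aryl group from oxygen to sulfur in O-aryl thiono compounds.

What stays the same in both reactions is the reacting core. C7 is a thiocarbonyl carbon: it carries a methylsulfanyl group, a double bond to S2 and a single bond to O8, and O8 joins it to C5, a carbon of a benzene ring. In each reaction the C5-S2 bond forms and the C5-O8 bond breaks. O8-C7 rises to a double bond and C7-S2 drops to a single bond. The methylsulfanyl group stays on C7 and takes part in none of these changes, and the ring stays whole.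

The one group that is changed stands on the ring carbon next to C5. C5 gains one bond and loses another; the group itself stands on an atom that does neither. In the 4-bromophenyl member that ring carbon carries a second benzene ring, joined by a carbon-carbon bond, with bromine on the ring position opposite that link. In the acetoxy member the same ring carbon carries an acetoxy group, bound through its ester oxygen, an atom that bears no label. Each product is a carbonyl compound: C7 has a double bond to O8 and single bonds to the methylsulfanyl sulfur and to S2, and S2 links it to C5 of the ring.

Each structure is the one optimised at B3LYP-D3(BJ)/def2-SVP, whatever the level of its energy; the zero of both barriers is the reactant at its lowest located minimum; gaps of 1.0 kcal/mol or less are left uncalled; the barriers are given in electronic energy, in the gas phase. At B3LYP/def2-SVP the barrier is 40.1 kcal/mol for the 4-bromophenyl member and 42.2 kcal/mol for the acetoxy member: the two lie 2.1 kcal/mol apart, and the 4-bromophenyl member has the lower barrier. At B3LYP-D3(BJ)/def2-SVP, the 4-bromophenyl member has a barrier of 40.8 kcal/mol and the acetoxy member one of 42.7 kcal/mol; between the two lies a gap of 1.9 kcal/mol, the 4-bromophenyl member being the lower. From B3LYP/def2-SVP to B3LYP-D3(BJ)/def2-SVP the 4-bromophenyl member's barrier moves by +0.7 kcal/mol and the acetoxy member's by +0.5 kcal/mol: the gap (the acetoxy member's barrier less the 4-bromophenyl member's) goes from +2.1 kcal/mol to +1.9 kcal/mol and so moves by 0.2 kcal/mol. Among 160 counted pairs that 145 reactions of the class form, by size, the median move is 0.3 kcal/mol for a barrier and 0.1 kcal/mol for a gap, and eight gaps of ten move by 0.5 kcal/mol or less; of the 48 pairs whose gap is called at B3LYP/def2-SVP, the order at B3LYP-D3(BJ)/def2-SVP is the same in 39, the reverse in none and too close to call in 9; this pair is among those counted. Where a further pair of the class comes in, what the gap is at B3LYP/def2-SVP serves as the estimate at B3LYP-D3(BJ)/def2-SVP, and eight of ten stay within 0.5 kcal/mol of that; a single barrier is another matter: its median move, 0.3 kcal/mol, is at least twice the gap's, 0.1 kcal/mol; none of these numbers says how accurate either level is. Worked on this pair: a move of 0.2 kcal/mol, within the allowance of 0.5 kcal/mol; the 4-bromophenyl member has the lower barrier at B3LYP/def2-SVP and at B3LYP-D3(BJ)/def2-SVP alike: the order holds.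

How often such an estimate holds was counted on some computed cases of the class; for further cases it may hold less often.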